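How high is the climb that takes these two molecules into a single ring? The reaction as drawn is `c1csc([C:3]#[N+:8][O-:4])c1.CCC[C:6]#[N:7]>>CCC[c:6]1[o:4][n:8][c:3](-c2cccs2)[n:7]1`. The step drawn here, read from left to right, is a 1,3-dipolar cycloaddition of a nitrile oxide to a cyano group. Partner A is `[O-:4][N+:8]#[C:3]c1cccs1`, which bears C3, O4 and N8, and partner B is `CCC[C:6]#[N:7]`, which bears C6 and N7.

Start with the atoms. In partner A, C3 carries the thiophene ring and is joined to N8 by a triple bond; N8 carries a formal plus charge and O4 a formal minus charge. In partner B, C6 carries a propyl chain and is joined to N7 by a triple bond. Two new bonds are needed, C3-N7 and O4-C6. The product then holds a ring of five atoms: C6, O4, N8, C3 and N7.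

That leaves several open questions. Do both new bonds arise in a single passage, or does an intermediate sit on the way? How long are they at the saddle point, and where does that point lie between the two ends? What does each partner pay to get into shape?

The path runs in one stage. The calculation has the reacting atoms in a ring of five atoms at the saddle point, with 2.02 Å for C3-N7 and 2.22 Å for O4-C6 at the transition state. How much of each new bond exists at that point? Charges are IAO charges and bond orders are Wiberg bond orders in the IAO basis, at B3LYP-D3(BJ)/def2-SVP. The optimised structure has C3-N7 with a bond order of 0.33 at the transition state and O4-C6 with a bond order of 0.22. The three bonds already drawn between these atoms show C3-N8 with a bond order of 2.04, N8-O4 with a bond order of 1.34 and N7-C6 with a bond order of 2.58. On average the two forming bonds stand at 23% of their change in bond order, and the saddle point is early.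

Now for the height of the climb. What follows is free energy (low modes after Grimme, 1 atm) at ωB97M-V/def2-TZVP on geometries from B3LYP-D3(BJ)/def2-SVP in the gas phase, with each barrier counted from the separated molecules, wherever nothing else is named. For this step the calculation arrives at a 27.2 kcal/mol barrier at ωB97M-V/def2-TZVP//B3LYP-D3(BJ)/def2-SVP in the gas phase, in free energy (low modes after Grimme, 1 atm), above the separated molecules.

Who pays for the bending? Turning to electronic energy, the electronic distortion energy of partner A at B3LYP-D3(BJ)/def2-SVP in the gas phase, 23.6 kcal/mol, is larger than that of partner B, 3.3 kcal/mol. Set against the attraction between the partners, the 23.6 kcal/mol of electronic energy to distort partner A, the 3.3 kcal/mol of electronic energy to distort partner B and the electronic interaction energy of -16.3 kcal/mol between them add up to the barrier of 10.6 kcal/mol in electronic energy above the separated molecules at B3LYP-D3(BJ)/def2-SVP in the gas phase.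

And where does the step end? Back in free energy, the ring closes with a -41.9 kcal/mol reaction energy at ωB97M-V/def2-TZVP//B3LYP-D3(BJ)/def2-SVP in the gas phase, in free energy (low modes after Grimme, 1 atm), between the separate, relaxed molecules of the two sides.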